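On seeing the structures, the forecaster thought of a loss of dihydrogen through a ring of four reacting atoms. The reactant is `[H]/N=C/NN(C)ON`, and with labels on the reacting atoms it reads `[H]/N=[CH:1]/[NH:9]N(C)ON`. C1 carries H1, the neighbouring N9 carries H9, and N9 also bears the nitrogen with the methyl group and the oxygen-bound amino group. In the products `CN([N:9]=[C:1]=N)ON` and `[H][H]` the two hydrogens have left as a pair. The bonds C1-H1 and N9-H9 break, the bond H9-H1 forms, and N9-C1 rises to a double bond.

What would such a step cost? The forecaster reasoned that the two hydrogens must come within bonding distance of each other while still attached to their heavy atoms. It reasoned that the orbitals along the two breaking bonds are poorly aligned for building the new bond, so that much of both bond energies would be paid before the developing pi bond gave anything back. The forecaster thought that the substituent on N9 might help a little, but it expected the barrier to stay out of the range of ordinary polar reactions.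

How would the saddle point look? Both breaking bonds were expected to be well stretched, and the bond from carbon to hydrogen was expected to be extended more than the one from nitrogen to hydrogen. The forecaster argued that much bond breaking would come before the pi bond and the dihydrogen molecule were complete, so that the transition state should lie toward the product side.

What has to be known to test this? The geometry comes before anything else. The starting point is C1-H1 measuring 1.11 Å at the reactant end of the path, and the optimised saddle point has C1-H1 measuring 1.50 Å at the transition state. On this bond, the forecast of 1.50 Å for C1-H1 is exactly the calculated value and counts as a hit. What of the hydrogen on nitrogen? Here the path begins with N9-H9 measuring 1.01 Å at the reactant end of the path, and the saddle point shows N9-H9 measuring 1.44 Å at the transition state. The forecast of 1.35 Å for N9-H9 is 0.09 Å shorter than the calculated value and counts as a hit. The two hydrogens themselves are found with H9-H1 measuring 1.00 Å, to be set beside H9-H1 measuring 0.76 Å at the product end of the path.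

Lengths alone do not tell how far each bond has changed, and for that a scheme must be named: the charges are IAO charges and the bond orders are of Wiberg's kind, in the IAO basis, at B3LYP-D3(BJ)/def2-SVP. In that scheme C1-H1 stands at 57% of its change in bond order at the transition state, and N9-H9 stands at 62% of its change in bond order. For the new bond, H9-H1 stands at 40% of its change in bond order. The heavy-atom link shows a bond order of 1.44 for N9-C1. A sceptic then asks for one figure over the whole set, and on average the three forming and breaking bonds stand at 53% of their change in bond order. Regarding the place of the saddle point on the path, the blind forecast that the transition state would be late does not hold: the transition state is central. The calculation also has a synchronicity of 0.87 at the transition state, and the path runs in one stage.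

Where does the charge go on the leaving hydrogens? H1 starts with a charge of 0.10 e on H1 at the reactant end of the path and shows a charge of -0.07 e on H1 at the transition state. H9 starts with a charge of 0.27 e on H9 at the reactant end of the path and shows a charge of 0.17 e on H9 at the transition state.

How high is the climb, and against what is it counted? A convention is needed before any energy: what follows is electronic energy at ωB97M-V/def2-TZVP on geometries from B3LYP-D3(BJ)/def2-SVP in the gas phase wherever nothing else is named, with each barrier counted from the minimum at the reactant end of the path. Across the whole step the calculation finds a reaction energy in electronic energy between the minima at the two ends of the path at ωB97M-V/def2-TZVP//B3LYP-D3(BJ)/def2-SVP in the gas phase that comes to 32.4 kcal/mol. The climb to the four-membered ring of reacting atoms comes out as a barrier of 90.4 kcal/mol in electronic energy above the minimum at the reactant end of the path at ωB97M-V/def2-TZVP//B3LYP-D3(BJ)/def2-SVP in the gas phase. Against that figure, the blind forecast of 78.0 kcal/mol for the barrier in electronic energy above the minimum at the reactant end of the path at ωB97M-V/def2-TZVP//B3LYP-D3(BJ)/def2-SVP in the gas phase lies 12.4 kcal/mol under the calculated value.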